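`N#CC[N:9]=[N+:8]=[N-:7].C[Si](C)(C)OC[C:5]#[CH:3]`

We have two bonds to make, N9-C3 and N7-C5, and the drawing marks none as broken. Let us write the reaction on the board: `N#CC[N:9]=[N+:8]=[N-:7].C[Si](C)(C)OC[C:5]#[CH:3]>>C[Si](C)(C)OC[c:5]1[n:7][n:8][n:9](CC#N)[cH:3]1`. The step drawn here, read from left to right, is a 1,3-dipolar cycloaddition of an azide to an alkyne.

Now we read the left side atom by atom. The azide is a chain of three nitrogens, with N8 in the middle. N9 carries the methylene that leads to the cyano group, and N7 stands at the open end of the chain. As drawn, N8 has a formal positive charge and N7 a formal negative charge. In the alkyne, C3 holds the hydrogen, and C5 holds the methylene that leads through oxygen to the trimethylsilyl group. The new bonds join N9 to C3 and N7 to C5.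

On the right we find a five-membered ring. Going round it we meet C5, N7, N8, N9 and C3, and then C5 again. The two substituents stand on N9 and C5, with C3 between them. We also keep an eye on C3-C5 and N8-N7. C3-C5 is a triple bond on the left and a ring bond on the right, and N8-N7, like N8-N9, is drawn double in the azide and as a ring bond on the right. Nothing changes in the drawing at the cyano group or at the trimethylsilyl group.

Now we walk the path, and we fix our terms for it. Energies are given in electronic energy at B3LYP-D3(BJ)/def2-SVP in the gas phase and a barrier is counted from the complex of the two partners, unless something else is named. The bond orders are of Wiberg's kind, in the IAO basis.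

Let us look at the pairs N9 and C3, and N7 and C5, at one point of the path: the point at 24% of the stretch of the path in which the bonds change has an electronic energy at B3LYP-D3(BJ)/def2-SVP in the gas phase of 17.8 kcal/mol above the complex of the two partners, with 2.27 Å for N9-C3 (bond order 0.21), 2.24 Å for N7-C5 (0.23).

Where does the transition state lie? The transition state lies at 29% of the stretch of the path in which the bonds change. How high is it? The calculation finds an 18.1 kcal/mol barrier in electronic energy above the complex of the two partners at B3LYP-D3(BJ)/def2-SVP in the gas phase, with a 21.9 kcal/mol barrier in electronic energy above the complex of the two partners at ωB97M-V/def2-TZVP//B3LYP-D3(BJ)/def2-SVP in the gas phase beside it. Is that transition state early or late? Early or late is judged here by the bond orders: on average the two forming bonds have come 21% of their way at the transition state (early under 40%, late over 60%), which makes it early; the place on the way, in per cent of the stretch, is a second measure.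

Along the path the bonds change in one stage.

And what do N9-C3 and N7-C5 look like toward the close of the stretch in which they change? The point at 98% of the stretch of the path in which the bonds change has an electronic energy at B3LYP-D3(BJ)/def2-SVP in the gas phase of 49.8 kcal/mol below the complex of the two partners, with 1.43 Å for N9-C3 (bond order 1.18), 1.39 Å for N7-C5 (1.26). From the point at 98% of that stretch the energy has 21.6 kcal/mol yet to fall to the minimum at the product end of the path. The calculation puts the step at a -71.4 kcal/mol reaction energy in electronic energy between the minima at the two ends of the path at B3LYP-D3(BJ)/def2-SVP in the gas phase.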